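`[N-:5]=[N+:9]=[O:4].C1CC1[CH:7]=[CH2:1]>>C1CC1[C@@H:7]1[N:5]=[N:9][O:4][CH2:1]1`

`[N-:5]=[N+:9]=[O:4].COC(OC)[CH:7]=[CH2:1]>>COC(OC)[C@@H:7]1[N:5]=[N:9][O:4][CH2:1]1`

Each of the two reactions drawn here, read from left to right, is a 1,3-dipolar cycloaddition of nitrous oxide to an alkene.

Same in both members: nitrous oxide is a chain of three atoms, with N5 at one end, N9 in the centre and O4 at the other end. N5 carries the formal negative charge and N9 the formal positive one. Its partner in both is an alkene with one substituent: C1 is a methylene end, double-bonded to C7, and C7 carries one hydrogen and the group. Two bonds form in each reaction, O4-C1 and N5-C7. As drawn, C1-C7 drops to a single bond and O4-N9 drops to a single bond, while N5-N9 is drawn double on both sides. The product has no formal charges. The one change is the group on C7. In the cyclopropyl member it is a ring of three carbons, joined to C7 through one ring carbon. In the dimethoxymethyl member it is a single carbon bearing one hydrogen and two methoxy groups, joined to C7. In both members the group sits directly on an atom that gains a bond, and C1 carries only hydrogens. Each product is a five-membered ring running C7, N5, N9, O4, C1 and back to C7, with the group on C7 as its one substituent.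

Every barrier below is an electronic energy in the gas phase; both levels use one set of geometries, optimised at B3LYP-D3(BJ)/def2-SVP; two barriers that lie 1.0 kcal/mol or less apart count as too close to call; for either member a barrier is the height above the separated molecules.

At B3LYP-D3(BJ)/def2-SVP the barrier is 24.8 kcal/mol for the cyclopropyl member and 22.4 kcal/mol for the dimethoxymethyl member; the dimethoxymethyl member's is the lower by 2.4 kcal/mol.

At ωB97M-V/def2-TZVP the calculation gives 29.7 kcal/mol for the cyclopropyl member and 27.6 kcal/mol for the dimethoxymethyl member, a gap of 2.1 kcal/mol with the dimethoxymethyl member as the lower.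

With the change of level the cyclopropyl member's barrier moves by +4.9 kcal/mol and the dimethoxymethyl member's by +5.2 kcal/mol: the gap (the dimethoxymethyl member's barrier less the cyclopropyl member's) goes from -2.4 kcal/mol to -2.1 kcal/mol and so moves by 0.3 kcal/mol.

Among 107 counted pairs that 124 reactions of the class form, 5.3 kcal/mol is the median size of a barrier's move and 0.4 kcal/mol that of a gap's; eight of ten gaps move by 1.1 kcal/mol or less; among the 56 pairs with a called gap at B3LYP-D3(BJ)/def2-SVP the order is the same at ωB97M-V/def2-TZVP for 44, the other way round for none and too close to call for 12; this pair is one of those counted.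

Turning to a further pair of the class, what the gap is at B3LYP-D3(BJ)/def2-SVP serves as the estimate at ωB97M-V/def2-TZVP, and eight of ten stay within 1.1 kcal/mol of that; against a gap's 0.4 kcal/mol, a barrier's own median move is 5.3 kcal/mol: twice as much or more; these numbers are on the change of level alone, not on how true either level is.

The gap of this pair moves by 0.3 kcal/mol, which lies within the 1.1 kcal/mol that covers eight cases of ten; and the order stands: the lower barrier is the dimethoxymethyl member's at B3LYP-D3(BJ)/def2-SVP and at ωB97M-V/def2-TZVP.

How often such an estimate holds was counted on some computed cases of the class; for further cases it may hold less often.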